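I see what the forecaster saw first: `CC(C)=[C:2]1[O:7][C:3](=O)[C@H:1]1c1ncco1>>CC(C)=[C:2]=[O:7].O=[C:3]=[CH:1]c1ncco1`. The forecaster thought of a ring that would unzip into two small molecules. The step drawn here, read from left to right, is a [2+2] cycloreversion of a 4-alkylidene beta-lactone to two ketenes.

I read the drawing before anything else. The reactant is `CC(C)=[C:2]1[O:7][C:3](=O)[C@H:1]1c1ncco1`. I count four atoms in the lactone ring. C1 bears the oxazole ring and one hydrogen. C2 carries the exocyclic double bond to the carbon with the two methyl groups. C3 carries the carbonyl oxygen. O7 links C2 and C3. Two bonds must break: C1-C2 and C3-O7. C1-C3 rises to a double bond. O7-C2 rises to a double bond. One fragment ends as `CC(C)=C=O`. The other, with the oxazole ring, ends as `O=C=Cc1ncco1`. I commit to that reading.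

Now I follow the forecaster. The forecaster expected a clearly endothermic step, so it concluded that the transition state would be late. The forecaster pictured C1-C2 stretching first. It reasoned that negative charge on C1 would spread onto the carbonyl oxygen and into the oxazole ring. It reasoned that positive charge on C2 would find support in O7 and in the two methyl groups. The forecaster concluded that C1-C2 would be close to broken at the transition state. C3-O7 was expected to lag and to be stretched only moderately. The forecaster thought that this bond should finish breaking only once the ketene double bonds began to form. It reasoned that this polarized route would bring the barrier below what an unsubstituted four-membered lactone would need.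

Now the calculation, and I begin with geometry. The optimised reactant has C1-C2 measuring 1.52 Å at the reactant end of the path, and the saddle point has C1-C2 measuring 1.64 Å at the transition state. The forecast of 2.40 Å for C1-C2 is 0.76 Å longer than the calculated value.

I move to the other breaking bond. The reactant minimum shows C3-O7 measuring 1.38 Å at the reactant end of the path, and the saddle point shows C3-O7 measuring 2.42 Å at the transition state. Set against that distance, the forecast of 1.75 Å for C3-O7 is 0.67 Å shorter than the calculated value.

How far has each bond come? Bond orders are Wiberg bond orders in the IAO basis and charges are IAO charges, at B3LYP-D3(BJ)/def2-SVP. The saddle point carries a bond order of 0.72 for C1-C2 at the transition state and a bond order of 0.16 for C3-O7. The two remaining ring bonds stand at a bond order of 1.14 for C1-C3 and a bond order of 1.43 for O7-C2. C1-C2 has covered 26% of the way to its product bond order, and C3-O7 has covered 84% of the way to its product bond order. The forecast that C1-C2 would lead and C3-O7 would lag does not hold. The two breaking bonds have made 55% of their change in bond order on average.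

Now the look of the transition state: the blind forecast that the transition state would be late does not hold: this is a central transition state. Along the path the bonds change in one stage, and along the path C1-C2 lags behind C3-O7. The ring oxygen shows O7 with a charge of -0.33 e at the reactant end of the path and then O7 with a charge of -0.55 e at the transition state.

Energy is the remaining question. What follows is electronic energy at ωB97M-V/def2-TZVP on geometries from B3LYP-D3(BJ)/def2-SVP in the gas phase wherever nothing else is named, with each barrier counted from the reactant at its lowest located minimum. Across the whole step the calculation finds a 30.1 kcal/mol reaction energy in electronic energy between the separate, relaxed molecules of the two sides at ωB97M-V/def2-TZVP//B3LYP-D3(BJ)/def2-SVP in the gas phase.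

Two continuum media come next. Going from the gas phase to a conductor-like polarizable continuum model of acetonitrile at B3LYP-D3(BJ)/def2-SVP, in electronic energy, lowers the barrier, counted from the reactant at its lowest located minimum, by 4.1 kcal/mol. Then the other medium: going from the gas phase to a conductor-like polarizable continuum model of toluene at B3LYP-D3(BJ)/def2-SVP, in electronic energy, lowers the barrier, counted from the reactant at its lowest located minimum, by 2.1 kcal/mol.

I return to the gas phase for the height of the climb. In the calculation, on the geometries optimised at B3LYP-D3(BJ)/def2-SVP, the saddle point's and those of the minima on both sides, the barrier in electronic energy above the reactant at its lowest located minimum in the gas phase comes to 55.4 kcal/mol at B3LYP-D3(BJ)/def2-SVP, 55.9 kcal/mol at B3LYP-D3(BJ)/6-31G(d), 60.0 kcal/mol at PBE0-D3(BJ)/def2-SVP, 59.8 kcal/mol at ωB97X-D/def2-TZVP and 59.6 kcal/mol at ωB97M-V/def2-TZVP. The blind forecast of 38.0 kcal/mol for the barrier in electronic energy above the reactant at its lowest located minimum at ωB97M-V/def2-TZVP//B3LYP-D3(BJ)/def2-SVP in the gas phase lies 21.6 kcal/mol under the calculated value.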